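Start with the two atoms that meet in `C/[N:4]=[CH:6]/[N-:8][N+:9]#[C:3]c1ccc(Br)cc1>>C[n:4]1[cH:6][n:8][n:9][c:3]1-c1ccc(Br)cc1`, and ask what sits on them. C3 carries a phenyl ring with a bromine para to the point of attachment, and N4 carries a methyl group. The step drawn here, read from left to right, is a ring closure of an N-imidoyl nitrile imine to a 4H-1,2,4-triazole.

What do you have on the left? You have an open chain with C3 at one end and N4 at the other. It bears two formal charges on neighbouring atoms: minus on N8 and plus on N9. C6 carries a hydrogen. And on the right? You have a neutral molecule with a five-membered ring of three nitrogens and two carbons, and you can count no formal charge anywhere on it.

Which bond is new? It is C3-N4, which closes the ring between the two ends of the chain. Which bond is gone? None of the drawn connections is gone outright; what you see instead is bonds redrawn with a new order. C3-N9 is a triple bond on the left and a double bond in the ring on the right. C6-N4 drops to a single bond, and N8-C6 rises to a double bond.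

Everything here is at B3LYP-D3(BJ)/def2-SVP in the gas phase, the geometries and harmonic frequencies too; throughout this class one molecule becomes another; a reaction energy here is the product side's energy less the reactant side's, taken between the reactant and the product, each at its lowest located minimum. The correction of this step is +2.5 kcal/mol: its reaction energy is -52.2 kcal/mol in electronic energy and -49.7 kcal/mol with zero-point energy. Zero-point energy is what vibrations hold even at absolute zero, and the correction is its change from the reactant side to the product side; as many molecules leave as entered, and what changes is how stiff the vibrations are. Over all 17,607 computed steps in which one molecule becomes another, whatever their class, none larger than 26 non-hydrogen atoms, the median correction is 0.0 kcal/mol, four in five from -0.9 kcal/mol to +1.9 kcal/mol; for any such step of a class not counted here the rule by the count of molecules lets the electronic reaction energy stand as the estimate; margin 1.9 kcal/mol. For the 65 steps counted in this class alone the correction has a median of +2.4 kcal/mol and spans +2.1 kcal/mol to +2.7 kcal/mol in four cases of five; this step's own correction lies inside that range. The class's rule gives a further step's reaction energy with zero-point energy as its electronic reaction energy plus 2.4 kcal/mol, and its margin is 0.3 kcal/mol, that range's farthest reach from its median, which covers at least four in five of the counted steps; neither margin says how accurate a reaction energy is at this level: each measures the spread of the correction. On this step the rule by the count of molecules adds nothing: -52.2 kcal/mol against -49.7 kcal/mol computed, 2.5 kcal/mol apart, outside the count's margin of 1.9 kcal/mol. The class's rule yields -52.2 kcal/mol plus 2.4 kcal/mol, that is -49.8 kcal/mol, and leaves 0.1 kcal/mol to the computed -49.7 kcal/mol: inside the class's margin of 0.3 kcal/mol; here the class's rule comes nearer. B3LYP-D3(BJ)/def2-SVP puts this step's electronic reaction energy too high: on the same geometries ωB97M-V/def2-TZVP gives -60.8 kcal/mol.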